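Two bonds have to change in `CC(C1=C(C=C2[C@@](C1=O)(c1c([c:1]c3c(C(=O)NC4(CCCC4)O3)c1O2)OC[CH:6]=[CH2:3])C)O)=O>>C12(CCCC2)NC(=O)c2c(O1)[c:1]1[C@@H:6]([CH2:3])COc1c1[C@]3(C(=CC(O)=C(C3=O)C(=O)C)Oc21)C`: C6-C1 forms, and C3-C6 becomes single. No bond is drawn as broken. C1 is a ring carbon that carries no hydrogen and, as drawn, holds the unpaired electron. One of its ring neighbours bears the oxygen of the allyl ether. In that allyl group, C6 is the inner alkene carbon and C3 the terminal methylene carbon. The other ring neighbour of C1 bears an oxygen of the ring that also contains the amide nitrogen and the cyclopentane ring. In the product, the unpaired electron is drawn on C3, a methylene group attached to C6. The drawing shows an attack of an aryl radical on an allyl group that makes a five-membered ring.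

How far apart are C6 and C1 in the transition structure, and how long is C3-C6 there? The computed structure has C6-C1 measuring 2.39 Å at the saddle point, set against a C6-C1 distance of 1.52 Å at the path's end. For the alkene bond, the three structures give a C3-C6 separation of 1.32 Å at the reactant end of the path, a C3-C6 distance of 1.34 Å in the transition structure and a C3-C6 distance of 1.49 Å at the path's end.

How high is the barrier to this closure, and where does the step finish? The measure is gas-phase electronic energy, from the minimum on the reactant side. Both geometries and energies were taken from OrbMol v2, which is a neural network potential. For the closure of the new ring, the calculation shows a barrier of 2.6 kcal/mol. The step comes with a -36.8 kcal/mol reaction energy between the minima at either end. The path began from a single starting conformer. The potential approximates ωB97M-V in def2-TZVPD.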